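The forecaster could see the two drawn structures, the bonds that change, and the method to be used. It could see no energy, no distance and no bond order. The reactant is `FC(F)(F)C(F)(F)[C@H:5]([C:8]#[CH:9])[O:7][CH:6]=[CH2:2]` and the product is `FC(F)(F)C(F)(F)[CH:5]=[C:8]=[CH:9][CH2:2][CH:6]=[O:7]`.

What do the structures alone say? C5 carries the perfluoroethyl group, the alkyne carbon C8 and the ether oxygen O7. O7 is joined to the vinyl carbon C6, and C6 to the methylene end C2. In the product C2-C9 is a new bond, and O7-C5 is lost. C6-O7 rises to a double bond, which makes C6 an aldehyde carbon. C5-C8 rises to a double bond too. C2-C6 drops to a single bond. The triple bond between C8 and C9 becomes the second double bond of an allene. The reacting atoms O7, C5, C8, C9, C2 and C6 form a ring of six atoms at the transition state.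

How high did the forecaster think the barrier would be? The forecaster reasoned that the carbon-oxygen bond would break ahead of the forming carbon-carbon bond, so that C5 would carry some positive character. It reasoned that the perfluoroethyl group on C5 should disfavour that charge. The forecaster also thought that bending the alkyne should cost something. It expected nothing in the structure to bring the barrier down.

What geometry did it picture? The forecaster pictured a stretched O7-C5 contact beside a C2-C9 contact that would still be long. It judged that the breaking would be about midway and the making somewhat short of that, so it expected a central transition state.

Now the calculation, beginning with the forming bond. The optimised saddle point has a C2-C9 distance of 2.13 Å at the transition state, and the bond ends with a C2-C9 distance of 1.51 Å at the product end of the path. On this length, the blind forecast of 2.25 Å for C2-C9 at the transition state is 0.12 Å longer than the calculated value and counts as a hit.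

Next the breaking bond. It starts from an O7-C5 distance of 1.41 Å at the reactant end of the path and reaches an O7-C5 distance of 1.73 Å at the transition state. The forecast of 1.95 Å for O7-C5 is 0.22 Å longer than the calculated value.

How far have the two bonds come in terms of bond order? A convention is needed here: charges are IAO charges and bond orders are Wiberg bond orders in the IAO basis, at B3LYP-D3(BJ)/def2-SVP. In the calculation C2-C9 has covered 37% of the way to its product bond order at the transition state, and O7-C5 has covered 42% of the way to its product bond order. The four other bonds of the ring can be read alongside. The computed structure shows C6-O7 with a bond order of 1.32 and C5-C8 with a bond order of 1.31. It also shows C2-C6 with a bond order of 1.51 and C8-C9 with a bond order of 2.43. As a measure for the pair, the two forming and breaking bonds have made 40% of their change in bond order on average. Concerning the place of the saddle point on the path, the blind forecast that the transition state would be central does not hold: this is an early transition state.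

Last comes the energy. Throughout, energies are given in electronic energy at PBE0-D3(BJ)/def2-SVP//B3LYP-D3(BJ)/def2-SVP in the gas phase, unless something else is named, and a barrier is counted from the minimum at the reactant end of the path. The product side is reached with a reaction energy in electronic energy between the minima at the two ends of the path at PBE0-D3(BJ)/def2-SVP//B3LYP-D3(BJ)/def2-SVP in the gas phase that comes to -28.7 kcal/mol. The climb to the saddle point is a barrier in electronic energy above the minimum at the reactant end of the path at PBE0-D3(BJ)/def2-SVP//B3LYP-D3(BJ)/def2-SVP in the gas phase that comes to 26.2 kcal/mol. As to its height, the blind forecast of 32.0 kcal/mol for the barrier in electronic energy above the minimum at the reactant end of the path at PBE0-D3(BJ)/def2-SVP//B3LYP-D3(BJ)/def2-SVP in the gas phase lies 5.8 kcal/mol over the calculated value.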